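The reactant `CS[C:3](=[S:2])[O:7][c:8]1ccccc1F` is a dithiocarbonate: its central carbon C3 carries a methylthio group, a double bond to sulfur S2 and a single bond to oxygen O7, and O7 links C3 to C8, a carbon of a benzene ring. The ring carbon next to C8 bears a fluorine atom, and the ring's other neighbour of C8 bears hydrogen. The product `CS[C:3]([S:2][c:8]1ccccc1F)=[O:7]` is an isomer of the reactant and also a dithiocarbonate, with the ortho-fluorophenyl group on sulfur. As drawn, from left to right, this step is a 1,3 shift of an aryl group from oxygen to sulfur in O-aryl thiono compounds. On the product side, C8-S2 is the new bond, and S2 bridges C3 and C8 through two single bonds. The C8-O7 bond is gone. O7-C3 rises to a double bond, and O7 is a carbonyl oxygen bonded to C3 alone. C3-S2 drops to a single bond. In the product, C3 is a carbonyl carbon with two sulfur atoms on it, S2 and the sulfur of the methylthio group.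
Both levels are run on one set of geometries, from B3LYP-D3(BJ)/def2-SVP; electronic energies in the gas phase are used throughout; reaction energies are differences between the reactant and the product, each at its lowest located minimum. The reaction energy of this step is -15.4 kcal/mol at M06-2X/def2-TZVP, -16.6 kcal/mol at ωB97M-V/def2-TZVP, a shift of -1.2 kcal/mol. Over 253 counted steps of this class, the median shift is -1.2 kcal/mol, with eight of ten between -1.5 kcal/mol and -1.1 kcal/mol; this step, not one of those counted, lies inside that span. With a further step of this class in hand, the estimate of the reaction energy at ωB97M-V/def2-TZVP is the value at M06-2X/def2-TZVP less 1.2 kcal/mol, with a margin of 0.3 kcal/mol, as far as that span reaches from the median; such a margin covers the move from one level to the other and says nothing of the error left at the second. Worked on this step, -15.4 kcal/mol less 1.2 kcal/mol makes -16.6 kcal/mol: the value at ωB97M-V/def2-TZVP, to the tenth; taken over unchanged, the value at M06-2X/def2-TZVP would lie 1.2 kcal/mol from the one at ωB97M-V/def2-TZVP.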